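What the forecaster could see was the drawn reaction, `CC(O)[C:1](=O)[C:8](=[O:5])[N:7](C)C>>[O+:5]#[C-:8].CC(O)[C:1](=O)[N:7](C)C`, the list of the bonds that change, and the method to be used. What it could not see was any energy, length or bond order from the calculation. The reactant `CC(O)[C:1](=O)[C:8](=[O:5])[N:7](C)C` carries two neighbouring carbonyl carbons, C1 and C8. C8 bears the dimethylamino nitrogen N7 and the oxygen O5, and C1 bears the hydroxyethyl group. On the product side stand `[C-:8]#[O+:5]` and `CC(O)[C:1](=O)[N:7](C)C`. Read off the drawing, N7-C1 forms, C1-C8 breaks and N7-C8 breaks, and C8 leaves with O5 as carbon monoxide.

The forecaster pictured N7 bridging the two carbons in a ring of three atoms at the saddle point. The forecaster reasoned that an extrusion of this sort should be costly, since two sigma bonds to C8 would have to loosen before the departing fragment had gained its triple bond. It reasoned that the lone pair on nitrogen should ease the migration compared with a migrating carbon group, and that the conjugated product amide should help as well. The barrier was therefore expected to be high without being extreme. For the geometry, the forecaster thought that the new bond from nitrogen to C1 would still be long at the saddle point. The bond between the two carbonyl carbons was expected to be stretched past an ordinary single bond. The forecaster argued that carbon monoxide is a stable leaving fragment and that the product side would lie below the bridged arrangement, so the saddle point should sit near the middle of the path.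

The geometry comes first. For the bond that the migrating nitrogen closes, the optimised structures have N7-C1 measuring 1.60 Å at the transition state and N7-C1 measuring 1.37 Å at the product end of the path. On this distance, the blind forecast of 1.95 Å for N7-C1 at the transition state came out 0.35 Å too long. The bond between the carbonyl carbons starts with C1-C8 measuring 1.54 Å at the reactant end of the path, and the saddle point has C1-C8 measuring 1.59 Å at the transition state. The forecast of 2.05 Å for C1-C8 came out 0.46 Å too long. The third side of the ring is the old amide bond, for which the calculation finds N7-C8 measuring 1.36 Å at the reactant end of the path and N7-C8 measuring 1.83 Å at the transition state.

Lengths alone do not say how much bonding remains, and a second measure is needed; here the bond orders are of Wiberg's kind, in the IAO basis and the charges are IAO charges, at B3LYP-D3(BJ)/def2-SVP. The three ring bonds show an N7-C1 bond order of 0.70 at the transition state, a C1-C8 bond order of 0.76 and an N7-C8 bond order of 0.50. Outside the ring, the carbonyl of the departing fragment has a C8-O5 bond order of 2.14. Expressed as progress along each bond's own change, N7-C1 has made 57% of its change in bond order, and N7-C8 has made 60% of its change in bond order. For the carbon-carbon bond, C1-C8 has made 14% of its change in bond order. Accordingly, at the transition state, C1-C8 is less advanced than N7-C1, and at the transition state, C1-C8 is less advanced than N7-C8. The unevenness is summarised by a synchronicity of 0.67 at the transition state. The charges on the ring atoms can be set against their starting values: carbon C8 goes from 0.37 e on C8 at the reactant end of the path to 0.34 e on C8 at the transition state, and the nitrogen from -0.15 e on N7 at the reactant end of the path to -0.17 e on N7 at the transition state.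

Where on the path does the saddle point lie? Over the ring, the three forming and breaking bonds have made 44% of their change in bond order on average. As to its position, the blind forecast that the transition state would be central holds: the transition state is central.

The energies remain. For these, the level is ωB97M-V/def2-TZVP//B3LYP-D3(BJ)/def2-SVP in the gas phase and the energies are given in electronic energy, unless something else is named; a barrier is counted from the minimum at the reactant end of the path. The two ends of the path are separated by a reaction energy of -0.9 kcal/mol in electronic energy between the minima at the two ends of the path at ωB97M-V/def2-TZVP//B3LYP-D3(BJ)/def2-SVP in the gas phase. Between them the computed profile has a 61.2 kcal/mol barrier in electronic energy above the minimum at the reactant end of the path at ωB97M-V/def2-TZVP//B3LYP-D3(BJ)/def2-SVP in the gas phase. Regarding that height, the blind forecast of 47.0 kcal/mol for the barrier in electronic energy above the minimum at the reactant end of the path at ωB97M-V/def2-TZVP//B3LYP-D3(BJ)/def2-SVP in the gas phase came out 14.2 kcal/mol too low.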